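Notes to self, reading `COB(OC)[C:6]1=[CH:3][C@@:11]2(C)[N:7]=[N:9][C@@H:8]1[N:2]=[N:1]2>>COB(OC)[c:6]1[cH:8][n:9][n:7][c:11](C)[cH:3]1.[N:2]#[N:1]` for what sits at the reacting atoms: C11 carries a methyl group, C8 carries a hydrogen, and C6, bonded to C8, carries the dimethoxyboryl group, whose boron holds two methoxy groups.

The step drawn here, read from left to right, is a retro-Diels-Alder loss of dinitrogen from the bicyclic adduct of an azine and an alkyne.

The left side is one bicyclic molecule with C11 and C8 as its bridgeheads. Three bridges of two atoms each join them, one through N1 and N2, one through N7 and N9, one through C3 and C6, and every ring of the bicycle is six-membered. The right side is two molecules: a pyridazine, whose six-membered ring runs C6, C8, N9, N7, C11, C3, and dinitrogen, made of N1 and N2. Two bonds break, C11-N1 and N2-C8, and no pair of atoms unbonded on the left gets a new bond. Both broken bonds belong to the bridge through N1 and N2, and that bridge comes away as dinitrogen. N1-N2 is drawn double on the left and triple on the right. N9-N7 and C3-C6 are drawn double on the left and as ring bonds of the pyridazine on the right; C11-N7, C8-N9, C11-C3 and C8-C6, single on the left, are ring bonds there too. C11 and C8 each have four bonded neighbours on the left and three on the right.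

The geometries, the harmonic frequencies and the energies all come from one level, B3LYP-D3(BJ)/def2-SVP in the gas phase; the class is one in which one molecule becomes two; a reaction energy here is the product side's energy less the reactant side's, taken between the separate, relaxed molecules of the two sides. This step's reaction energy: -55.6 kcal/mol in electronic energy, -58.1 kcal/mol with zero-point energy; the correction is -2.5 kcal/mol. Zero-point energy is what vibrations hold even at absolute zero, and the correction is its change from the reactant side to the product side; one molecule ends as two, so some vibrations have turned into free motion, and the product side holds less zero-point energy. Leaving the class aside and counting all 8,900 computed steps in which one molecule becomes two, none larger than 27 non-hydrogen atoms, the corrections centre on a median of -3.7 kcal/mol, with four in five between -5.0 kcal/mol and -2.4 kcal/mol; without a class to go by, the rule by the count of molecules gives the estimate: the electronic reaction energy less 3.7 kcal/mol, with a margin of 1.3 kcal/mol. -2.4 kcal/mol is the median correction of 54 counted steps of this one class; four in five of them lie from -2.5 kcal/mol to -2.2 kcal/mol; this step lies at the lower end of that range. The class's own rule puts the reaction energy with zero-point energy of a further step of the class at its electronic reaction energy less 2.4 kcal/mol, margin 0.2 kcal/mol, and at least four in five of the counted corrections lie that near the median; it is the correction's spread that the margin measures: how accurate the reaction energy is at this level is another matter. The rule by the count of molecules, worked on this step, gives -59.3 kcal/mol where the calculation has -58.1 kcal/mol: 1.2 kcal/mol apart, inside that rule's margin of 1.3 kcal/mol. The class's rule yields -55.6 kcal/mol less 2.4 kcal/mol, that is -58.0 kcal/mol, and leaves 0.1 kcal/mol to the computed -58.1 kcal/mol: inside the class's margin of 0.2 kcal/mol; here the class's rule comes nearer.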